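A: Look at `C[SiH:9](C)[O:3]/[CH:5]=[CH:8]\[CH:1]=[N:7]\c1cccc(F)c1>>C[SiH:9](C)[N:7](c1cccc(F)c1)/[CH:1]=[CH:8]\[CH:5]=[O:3]`. On the left a dimethylsilyl group sits on O3, and O3 sits on C5. At the other end of the chain stands N7, an imine nitrogen that carries a phenyl ring with a fluorine meta to the point of attachment.

B: What lies between O3 and N7?

A: C5 and C8 share a double bond, C8 is joined to C1 by a single bond, and C1 is double-bonded to N7. Each of these three carbons bears one hydrogen. O3 and C1 stand on the same side of the C8-C5 double bond.

B: So four bonds separate O3 from N7 along the chain. What has changed on the right of the arrow?

A: Si9 sits on N7 now. N7 has three single bonds, to Si9, to C1 and to the phenyl ring. O3 keeps C5 as its one neighbour, now through a double bond, so that end of the chain has become an aldehyde.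

B: And the carbons in between?

A: The double bonds have changed places. C1-C8 is double on the right, and N7-C1 and C8-C5 are single.

B: Does the phenyl ring take part?

A: None of its six ring bonds is on the list of changes, and the fluorine stays on its carbon. Silicon has four bonds on both sides of the arrow, and neither drawing bears a formal charge.

B: How high is the pass between these two structures?

A: No structure was relaxed in a solvent: each number there rests on single points at the gas-phase geometries and is set against the gas phase; energies are electronic, at B3LYP-D3(BJ)/def2-SVP, the barrier counted from the minimum at the reactant end of the path; 0.5 kcal/mol or less counts as about the same.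

B: In the calculation, the shift of Si9 from O3 to N7 has a barrier of 7.7 kcal/mol in the gas phase.

A: Acetonitrile lowers the barrier by 1.3 kcal/mol in the conductor-like model and lowers it by 1.5 kcal/mol in SMD.

B: Toluene lowers the barrier by 0.7 kcal/mol in the conductor-like model and lowers it by 0.6 kcal/mol in SMD.

A: In the conductor-like model the barrier comes out 0.6 kcal/mol lower in acetonitrile than in toluene.

B: Back at the atoms, Si9 carries its two methyl groups and its hydrogen on both sides of the arrow.

A: By charge is meant the IAO charge.

B: The labelled atoms are O3, C5, C8, C1, N7 and Si9 as drawn: N7-Si9 forms, O3-Si9 breaks, C1-C8 and C5-O3 rise to double bonds, and N7-C1 and C8-C5 drop to single bonds.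

A: At the transition state the labelled atoms bear about as much charge, signs aside, as at the reactant end of the path. In every 100 steps computed alike whose labelled atoms bear about as much charge, signs aside, at the transition state, acetonitrile in the conductor-like model lowers the barrier in 48, raises it in 17 and leaves it about the same in 35: this step belongs to the 48 with the lower barrier; in SMD acetonitrile lowers this step's barrier.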